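Groups at the reacting atoms come straight off the drawing of this step: `COC(=O)C[C:4]#[N+:1][S-:3].CCOC(=O)[C:9]#[CH:7]>>CCOC(=O)[c:9]1[c:4](CC(=O)OC)[n:1][s:3][cH:7]1`.

The step drawn here, read from left to right, is a 1,3-dipolar cycloaddition of a nitrile sulfide to an alkyne.

The left molecule has a three-atom chain, C4-N1-S3. C4 is triple-bonded to N1, N1 is singly bonded to S3, and the formal plus charge stands on N1 with the formal minus charge on S3. Beyond N1, C4 carries a methylene group, and that methylene carries a methyl ester group, one carbon away from the reacting atom. S3 has no other substituent. The partner is a terminal alkyne: C9 bears an ethyl ester group directly, through the ester's carbonyl carbon, and C7, at the other end of the triple bond C9-C7, bears one hydrogen.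

The product side is one neutral molecule, an isothiazole: a five-membered ring with its atoms in the order C9, C4, N1, S3, C7, nitrogen and sulfur being neighbours. Two bonds are new. C4-C9 forms between the nitrile sulfide carbon and the alkyne carbon that bears the ester group, and S3-C7 forms between the sulfur and the alkyne carbon that bears the hydrogen. C4-N1 is drawn triple on the left and as a ring bond on the right, and C9-C7 likewise. No pair of atoms bonded on the left comes apart on the right. The formal charges on N1 and S3 are absent from the product as drawn. The new C4-C9 link puts the two ester-carrying substituents on neighbouring ring atoms.

Electronic energies in the gas phase are used throughout; a reaction energy is the difference between the separate, relaxed molecules of the two sides; the two levels differ in how the energy is computed, not in the structures: the geometries are those of B3LYP-D3(BJ)/def2-SVP. The reaction energy of this step is -93.2 kcal/mol at B3LYP-D3(BJ)/def2-SVP, -98.6 kcal/mol at ωB97M-V/def2-TZVP; the shift is -5.4 kcal/mol. For this class (396 counted steps), the median shift is -6.5 kcal/mol, with eight of ten between -8.3 kcal/mol and -4.7 kcal/mol; this step is among those counted and lies inside that span. With a further step of this class in hand, the class's rule gives that step's reaction energy at ωB97M-V/def2-TZVP as the one at B3LYP-D3(BJ)/def2-SVP less 6.5 kcal/mol, allowing 1.8 kcal/mol (how far that span reaches from its median); it is the shift's spread that the margin measures: how near either level comes to the true value is another matter. This step by the rule: -93.2 kcal/mol less 6.5 kcal/mol comes to -99.7 kcal/mol, against -98.6 kcal/mol at ωB97M-V/def2-TZVP, a gap of 1.1 kcal/mol, inside the margin.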